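Which of four ring closures open to one diene and one aldehyde comes to the lowest barrier, and how wide is the spread among them?

The partners are `FC(F)(F)/[CH:4]=[CH:7]/[CH:9]=[CH2:2]` and `c1cc(C[CH:3]=[O:5])ccn1`. In the diene, C4 carries the trifluoromethyl group and C2 is a methylene end, with C7 and C9 between them. In the aldehyde, C3 carries the oxygen O5 and a methylene link to a pyridine ring, attached at the ring position opposite the nitrogen.

One way of joining them is `FC(F)(F)/[CH:4]=[CH:7]/[CH:9]=[CH2:2].c1cc(C[CH:3]=[O:5])ccn1>>FC(F)(F)[C@H:4]1[CH:7]=[CH:9][CH2:2][C@H:3](Cc2ccncc2)[O:5]1`. Here C2-C3 forms and C4-O5 forms, and a ring of six atoms closes through C4, C7, C9, C2, C3 and O5. The drawn structures also show C3-O5 dropping to a single bond, C9-C7 rising to a double bond, and C2-C9 and C7-C4 dropping to single bonds. This connection goes by the name meta: O5 stands between the two substituted ring carbons, C4 and C3.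

The alternative pairs the ends differently, as in `FC(F)(F)/[CH:4]=[CH:7]/[CH:9]=[CH2:2].c1cc(C[CH:3]=[O:5])ccn1>>FC(F)(F)[C@H:4]1[CH:7]=[CH:9][CH2:2][O:5][C@@H:3]1Cc1ccncc1`. Now C4-C3 forms and C2-O5 forms, and C4 and C3 end up bonded to each other. This connection goes by the name ortho.

Each connection comes in an exo and an endo form. The meta products are `FC(F)(F)[C@H:4]1[CH:7]=[CH:9][CH2:2][C@H:3](Cc2ccncc2)[O:5]1` from the exo path and `FC(F)(F)[C@@H:4]1[CH:7]=[CH:9][CH2:2][C@H:3](Cc2ccncc2)[O:5]1` from the endo path, and they differ in the configuration at C4. The ortho products, `FC(F)(F)[C@H:4]1[CH:7]=[CH:9][CH2:2][O:5][C@@H:3]1Cc1ccncc1` from exo and `FC(F)(F)[C@@H:4]1[CH:7]=[CH:9][CH2:2][O:5][C@@H:3]1Cc1ccncc1` from endo, differ at C4 as well. On all four paths the reacting atoms form a ring of six atoms at the transition state.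

That leaves three open questions. How far have the new bonds come at each saddle point? How high is each barrier from the shared starting molecules? And how do the products compare with one another?

To follow the progress of the bonds, note that the bond orders are of Wiberg's kind, in the IAO basis, at B3LYP-D3(BJ)/def2-SVP. Take the exo meta path. Its optimised structure has C2-C3 at 2.05 Å and C4-O5 at 2.02 Å at the transition state of the exo meta path, with a synchronicity of 0.87 at the transition state of the exo meta path. On average the two forming bonds stand at 42% of their change in bond order at the transition state of the exo meta path.

Turning to the endo meta path, the saddle point has C2-C3 at 2.01 Å and C4-O5 at 2.04 Å at the transition state of the endo meta path, with a synchronicity of 0.82 at the transition state of the endo meta path. On average the two forming bonds stand at 43% of their change in bond order at the transition state of the endo meta path.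

The ortho connection brings the other pair of bonds. The exo ortho saddle point has C4-C3 at 2.14 Å and C2-O5 at 1.98 Å at the transition state of the exo ortho path, with a synchronicity of 0.96 at the transition state of the exo ortho path. On average the two forming bonds stand at 41% of their change in bond order at the transition state of the exo ortho path.

Its endo ortho partner has C4-C3 at 2.08 Å and C2-O5 at 1.99 Å at the transition state of the endo ortho path, with a synchronicity of 0.91 at the transition state of the endo ortho path. On average the two forming bonds stand at 43% of their change in bond order at the transition state of the endo ortho path.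

With all four saddle points in view, the question of height comes next. The level is ωB97M-V/def2-TZVP//B3LYP-D3(BJ)/def2-SVP in the gas phase, the energies are given in electronic energy and a barrier is counted from the separated molecules, unless something else is named. The calculation assigns a barrier of 25.5 kcal/mol in electronic energy above the separated molecules at ωB97M-V/def2-TZVP//B3LYP-D3(BJ)/def2-SVP in the gas phase on the exo meta path. Its endo partner comes to a barrier of 24.8 kcal/mol in electronic energy above the separated molecules at ωB97M-V/def2-TZVP//B3LYP-D3(BJ)/def2-SVP in the gas phase on the endo meta path. On the ortho side there is a barrier of 23.9 kcal/mol in electronic energy above the separated molecules at ωB97M-V/def2-TZVP//B3LYP-D3(BJ)/def2-SVP in the gas phase on the exo ortho path. Beside it stands a barrier of 22.3 kcal/mol in electronic energy above the separated molecules at ωB97M-V/def2-TZVP//B3LYP-D3(BJ)/def2-SVP in the gas phase on the endo ortho path.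

Now the verdict. The endo ortho path is favoured over the exo ortho path, of the paths computed, and going from the exo ortho path to the endo ortho path lowers the barrier in electronic energy above the separated molecules at ωB97M-V/def2-TZVP//B3LYP-D3(BJ)/def2-SVP in the gas phase by 1.6 kcal/mol, from 23.9 kcal/mol to 22.3 kcal/mol. The lowest barrier in electronic energy above the separated molecules at ωB97M-V/def2-TZVP//B3LYP-D3(BJ)/def2-SVP in the gas phase in the series is 22.3 kcal/mol, on the endo ortho path. The spread asked about at the start is a range of 3.2 kcal/mol between the lowest and the highest value of the barrier in electronic energy above the separated molecules at ωB97M-V/def2-TZVP//B3LYP-D3(BJ)/def2-SVP in the gas phase in the series.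

The remaining pairs can be set side by side. Going from the endo meta path to the endo ortho path lowers the barrier in electronic energy above the separated molecules at ωB97M-V/def2-TZVP//B3LYP-D3(BJ)/def2-SVP in the gas phase by 2.5 kcal/mol, from 24.8 kcal/mol to 22.3 kcal/mol. Going from the exo meta path to the endo ortho path lowers the barrier in electronic energy above the separated molecules at ωB97M-V/def2-TZVP//B3LYP-D3(BJ)/def2-SVP in the gas phase by 3.2 kcal/mol, from 25.5 kcal/mol to 22.3 kcal/mol. Within the exo pair, the barrier in electronic energy above the separated molecules at ωB97M-V/def2-TZVP//B3LYP-D3(BJ)/def2-SVP in the gas phase on the exo ortho path, 23.9 kcal/mol, is lower than that on the exo meta path, 25.5 kcal/mol. Across the two connections, the barrier in electronic energy above the separated molecules at ωB97M-V/def2-TZVP//B3LYP-D3(BJ)/def2-SVP in the gas phase on the endo meta path, 24.8 kcal/mol, and that on the exo ortho path, 23.9 kcal/mol, are about the same.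

Where along the path do the saddle points stand? The transition state is central in all four paths.

A last question concerns the four products drawn at the outset: how do they line up against the separated starting molecules? In rising order of the reaction energy in electronic energy between the separate, relaxed molecules of the two sides at ωB97M-V/def2-TZVP//B3LYP-D3(BJ)/def2-SVP in the gas phase: the exo ortho path, -29.7 kcal/mol, and the endo meta path, -29.6 kcal/mol, and the exo meta path, -29.5 kcal/mol, about the same; the endo ortho path, -28.3 kcal/mol.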